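How high is the barrier of this step, and how much does that number depend on the level of theory?

Let us begin with what sits on the reacting atoms. In `c1ccc([C:8]#[N+:2][S-:3])cc1` a phenyl ring stands on C8, C8 is joined by a triple bond to N2, which carries the formal positive charge, and N2 is joined to S3, which carries the formal negative charge. In `C[C:9]1=[CH:6]C1` a methyl group stands on C9, C9 is joined by a double bond to C6, which bears one hydrogen, and both atoms belong to a three-membered ring closed by a methylene carbon. Here is the whole step as drawn: `c1ccc([C:8]#[N+:2][S-:3])cc1.C[C:9]1=[CH:6]C1>>C[C@:9]12C[C@H:6]1[S:3][N:2]=[C:8]2c1ccccc1`.

The step drawn here, read from left to right, is a 1,3-dipolar cycloaddition of a nitrile sulfide to an alkene.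

Now read the right-hand side atom by atom. C8-C9 forms and S3-C6 forms, so S3, N2, C8, C9 and C6 make up a new five-membered ring. C9-C6 drops to a single bond, and the three-membered ring is still there in the product, sharing that bond with the new ring. C8-N2 is drawn triple on the left and double on the right. The phenyl ring stays on C8, and the methyl group stays on C9.

The saddle point and the minima on both sides were optimised at B3LYP-D3(BJ)/def2-SVP in gas phase, and each of the other three levels is a single point on those structures. That leaves three questions. How high is the barrier at the geometry's own level? What does each single point give? And how far does each one lie from the geometry's own level? Energies are given in electronic energy at B3LYP-D3(BJ)/def2-SVP in the gas phase and a barrier is counted from the separated molecules, unless something else is named.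

The optimised structures give a barrier that comes to 3.2 kcal/mol in electronic energy above the separated molecules at B3LYP-D3(BJ)/def2-SVP in the gas phase. The first single point brings a barrier that comes to 12.7 kcal/mol in electronic energy above the separated molecules at B3LYP/6-31G(d)//B3LYP-D3(BJ)/def2-SVP in the gas phase. The second single point yields a barrier that comes to 8.8 kcal/mol in electronic energy above the separated molecules at ωB97X-D/def2-TZVP//B3LYP-D3(BJ)/def2-SVP in the gas phase. The third one comes out with a barrier that comes to 6.9 kcal/mol in electronic energy above the separated molecules at ωB97M-V/def2-TZVP//B3LYP-D3(BJ)/def2-SVP in the gas phase.

Now turn to the product end of the path. How much energy separates the two sides? The optimised minima give a reaction energy that comes to -66.8 kcal/mol in electronic energy between the separate, relaxed molecules of the two sides at B3LYP-D3(BJ)/def2-SVP in the gas phase. The first single point brings a reaction energy that comes to -57.9 kcal/mol in electronic energy between the separate, relaxed molecules of the two sides at B3LYP/6-31G(d)//B3LYP-D3(BJ)/def2-SVP in the gas phase. The second yields a reaction energy that comes to -72.3 kcal/mol in electronic energy between the separate, relaxed molecules of the two sides at ωB97X-D/def2-TZVP//B3LYP-D3(BJ)/def2-SVP in the gas phase. The third comes out with a reaction energy that comes to -75.8 kcal/mol in electronic energy between the separate, relaxed molecules of the two sides at ωB97M-V/def2-TZVP//B3LYP-D3(BJ)/def2-SVP in the gas phase.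

Back to the barrier, then, and to your second question, taking the levels in the same order. For the first single point, in electronic energy in the gas phase, the change from B3LYP-D3(BJ)/def2-SVP to B3LYP/6-31G(d)//B3LYP-D3(BJ)/def2-SVP raises the barrier, counted from the separated molecules, by 9.5 kcal/mol. For the second, in electronic energy in the gas phase, the change from B3LYP-D3(BJ)/def2-SVP to ωB97X-D/def2-TZVP//B3LYP-D3(BJ)/def2-SVP raises the barrier, counted from the separated molecules, by 5.6 kcal/mol. And for the third, in electronic energy in the gas phase, the change from B3LYP-D3(BJ)/def2-SVP to ωB97M-V/def2-TZVP//B3LYP-D3(BJ)/def2-SVP raises the barrier, counted from the separated molecules, by 3.7 kcal/mol.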